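Question: for the rearrangement of `[CH2:5]=[CH:3][CH2:1][O:2][c:6]1[cH:10][cH:7][cH:12][c:9](COC)c1` to `C=CC[C@H]1C=CC(COC)=CC1=O`, which bonds change, and how high is the barrier at each of three levels of theory?

One bond has to be made and one broken. C10-C5 forms, joining the terminal carbon of the allyl group to the ring carbon next to the one that bears the oxygen. O2-C1 breaks, which frees the allyl group from the ether oxygen. The labelled reaction is `COC[c:9]1c[c:6]([O:2][CH2:1][CH:3]=[CH2:5])[cH:10][cH:7][cH:12]1>>COC[C:9]1=C[C:6](=[O:2])[C@@H:10]([CH2:5][CH:3]=[CH2:1])[CH:7]=[CH:12]1`. Around these two events the drawn bonds are redistributed. C6-O2 rises to a double bond and becomes the carbonyl group of the product. C1-C3 rises to a double bond, while C3-C5 drops to a single bond, so the allyl group arrives turned end for end. In the product C10 carries four single bonds, and the six-membered carbon ring is drawn as a cyclohexadienone with the methoxymethyl group still on C9. At the saddle point six of the labelled atoms, C1, O2, C3, C5, C6 and C10, form a ring in a chair shape, and a bond that changes lies outside that ring.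

How high does the saddle point lie, and how does the number differ among the levels applied to it? A convention comes before any energy: barriers are counted from the reactant at its lowest located minimum; unless something else is named they are given in electronic energy, in the gas phase, at B3LYP-D3(BJ)/def2-SVP. For this rearrangement, on the geometries optimised at B3LYP-D3(BJ)/def2-SVP, the saddle point's and those of the minima on both sides, the barrier in electronic energy above the reactant at its lowest located minimum in the gas phase comes to 34.3 kcal/mol at B3LYP-D3(BJ)/def2-SVP, 37.5 kcal/mol at PBE0-D3(BJ)/def2-SVP and 42.1 kcal/mol at ωB97X-D/def2-SVP.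

What are the shifts against the geometry's own level? Taking the other two levels in turn, going from B3LYP-D3(BJ)/def2-SVP to PBE0-D3(BJ)/def2-SVP//B3LYP-D3(BJ)/def2-SVP, in electronic energy in the gas phase, raises the barrier, counted from the reactant at its lowest located minimum, by 3.2 kcal/mol. Likewise, going from B3LYP-D3(BJ)/def2-SVP to ωB97X-D/def2-SVP//B3LYP-D3(BJ)/def2-SVP, in electronic energy in the gas phase, raises the barrier, counted from the reactant at its lowest located minimum, by 7.8 kcal/mol.

What does the conversion of the aryl ether into the dienone cost? At the geometry's own level the calculation finds a reaction energy in electronic energy between the separate, relaxed molecules of the two sides at B3LYP-D3(BJ)/def2-SVP in the gas phase that comes to 9.6 kcal/mol. The second level yields a reaction energy in electronic energy between the separate, relaxed molecules of the two sides at PBE0-D3(BJ)/def2-SVP//B3LYP-D3(BJ)/def2-SVP in the gas phase that comes to 9.2 kcal/mol. The third level has a reaction energy in electronic energy between the separate, relaxed molecules of the two sides at ωB97X-D/def2-SVP//B3LYP-D3(BJ)/def2-SVP in the gas phase that comes to 8.5 kcal/mol.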